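The question is how high the barrier of this step lies, how far its bonds have changed at the transition state, and how long the two bonds that form and break are there. The forecaster could see the drawn structures and the bonds that change, but it saw no number of the calculation.

The step as drawn is `Clc1ccc(Cc2nnc([S@@:5]([CH2:3][CH:7]=[CH2:9])=[O:4])[nH]2)c(Oc2ccccc2Cl)c1>>[O:4]([S:5]c1nnc(Cc2ccc(cc2Oc2ccccc2Cl)Cl)[nH]1)[CH2:9][CH:7]=[CH2:3]`. Read left to right, the step is a [2,3]-sigmatropic shift of an allyl sulfoxide. In the reactant the allyl group is bonded to sulfur through C3, and in the product it is bonded to oxygen through C9. One bond forms and one breaks: C9-O4 forms and C3-S5 breaks. In the drawn structures C7-C3 rises to a double bond, while C9-C7 and S5-O4 each drop to a single bond. The bond from S5 to the triazole ring stands on both sides.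

The forecaster reasoned that a strong, polarised sulfur-oxygen linkage was traded for a weak single bond, and that a carbon-oxygen bond was gained. It thought the allylic carbon-sulfur bond weak. The triazole ring on sulfur should stabilise the developing sulfenate and lower the barrier slightly. The chlorinated benzyl and aryl ether portion should have little influence. The forecaster inferred its value for the barrier from how readily allyl aryl sulfoxides would racemise. The forecaster expected C3-S5 to stretch well beyond its normal value at the saddle point. It thought the large radius of sulfur lay behind much of that length. C9-O4 should stay long beside a normal single bond. The forecaster pictured both partial bonds as substantially developed.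

The energy comes next. The measure is gas-phase electronic energy, from the minimum on the reactant side. The neural network potential OrbMol v2 yielded both energies and geometries. The calculation arrives at a barrier of 28.1 kcal/mol. The blind guess of 20.0 kcal/mol for the barrier lies 8.1 kcal/mol under the calculated value. The drawn step carries a 3.8 kcal/mol reaction energy, from the first minimum to the last. The barrier belongs to a single initial conformer.

The next question is how far the bonds have changed at the saddle point. Bond orders are Wiberg values, computed with GFN2-xTB. The two bonds that form and break show a C9-O4 bond order of 0.33 in the transition state and a C3-S5 bond order of 0.36. Beside these stand an S5-O4 bond order of 1.57, a C7-C3 bond order of 1.50 and a C9-C7 bond order of 1.45.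

Now the lengths, with the breaking bond in front. The optimised structures have C3-S5 measuring 1.83 Å at the start of the path and C3-S5 measuring 2.44 Å at the saddle point. The guess of 2.40 Å for C3-S5 is 0.04 Å shorter than the calculated value. For the forming bond, the computed geometries give C9-O4 at 1.45 Å at the path's end and C9-O4 measuring 2.02 Å in the transition state. The guess of 2.10 Å for C9-O4 is 0.08 Å longer than the calculated value. The potential stands in for ωB97M-V with def2-TZVPD. One shift fitted to DFT on related steps lowered the energy of the saddle point by three tenths of a kcal/mol.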